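What could the forecaster see, and what could it not? It saw the step as drawn, `C(=O)(CN)N[C@@H]([C@]([NH+:7]1CCCC1)([O-:2])OCC(F)(F)F)[C@H](O)C.[nH:5]1cccc[c:4]1=[O:10]>>[C@]([OH:2])([C@H](NC(CN)=O)[C@@H](C)O)([N:7]1CCCC1)OCC(F)(F)F.[c:4]1([n:5]cccc1)[OH:10]`, and it saw which bonds change. It saw no energy and no length from the calculation, so everything it offered had to come from the drawings.

As drawn, the step is a proton relay via 2-pyridone which converts a zwitterionic tetrahedral adduct into the neutral form.

What can anyone read off the drawing? O2 and N7 sit on the same tetrahedral carbon of the substrate, O2 with a formal negative charge, and N7 with a formal positive charge and H7 on it. The pyridone bears H5 on N5 and O10 on C4. As drawn, O2-H5 and H7-O10 form, while N7-H7 and N5-H5 break.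

From these drawings the forecaster reasoned that two separated charges on neighbouring positions would be poorly stabilised. It expected the oxyanion to be a strong base and the ammonium proton to be quite acidic. It argued that neutralising the charges should release a great deal of energy, even after paying for the less favourable hydroxypyridine tautomer. The forecaster concluded that the barrier should be low, with the cost coming from compressing the heavy atoms and reorganising the pyridone bridge. The forecaster reasoned that the oxyanion was the driving force and that H5 should move first. The forecaster expected N5-H5 to be clearly stretched at the transition state. It expected N7-H7 to have lengthened less, since the carbonyl oxygen should become strongly basic only once N5 has lost its proton.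

What has to be known to test this? Three things: the height of the saddle point and the length of each breaking bond there. A sceptic also asks what stands behind such numbers.

OrbMol v2 (a neural network potential) produced coordinates and energies. The scale is gas-phase electronic energy, from the minimum at the start of the path, unless noted; in that minimum the molecules form one complex.

What is the energy balance of the step? It shows a reaction energy that comes to 0.5 kcal/mol between the two end minima, with the products together as one complex. At this level and between these minima, the large release of energy that the forecaster expected does not appear.

And how high is the saddle point? The step has a barrier that comes to 4.5 kcal/mol. The blind guess of 2.5 kcal/mol for the barrier lies 2.0 kcal/mol under the calculated value. One starting conformer underlies the barrier.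

What do the two forming bonds look like? The computation shows O2-H5 of length 1.14 Å at the transition state, with H7-O10 at 1.49 Å in the transition structure. Beside them stand O2-H5 at 0.99 Å at the path's product end and H7-O10 at 1.01 Å at the path's product end.

Lengths alone leave open how much bonding each contact carries, and that needs a definition. The bond orders are Wiberg's, taken from GFN2-xTB. The saddle structure carries an O2-H5 bond order of 0.51 at the saddle point, with an H7-O10 bond order of 0.19. The two bonds that break carry an N7-H7 bond order of 0.70 and an N5-H5 bond order of 0.35. The carbonyl bond of the pyridone enters too, with an O10-C4 bond order of 1.37.

What remains is the length of each breaking bond, set against the reactant. On the nitrogen of the substrate the optimised structures have an N7-H7 separation of 1.04 Å at the start of the path, then N7-H7 at 1.09 Å in the transition state. The forecast of 1.12 Å for N7-H7 is 0.03 Å longer than the calculated value.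

On the ring nitrogen of the pyridone stand N5-H5 at 1.05 Å at the path's start and N5-H5 at 1.36 Å in the transition state. The guess of 1.30 Å for N5-H5 is 0.06 Å shorter than the calculated value. The potential was fitted to ωB97M-V with def2-TZVPD. To match DFT on like steps, the energy of the saddle point was lowered by three tenths of a kcal/mol.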